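`CC(C)[C:2]#[N+:1][N-:9]/[C:8](C)=[N:3]/C1CC1`

A: An isopropyl group sits on C2, and C2 is drawn with a triple bond to N1, which carries the formal positive charge. N1 is joined to N9, which carries the formal negative charge. N9 is bonded to C8. C8 holds a methyl group and a double bond to N3, and a cyclopropyl group sits on N3.

B: Write the step out for me.

A: The step as drawn: `CC(C)[C:2]#[N+:1][N-:9]/[C:8](C)=[N:3]/C1CC1>>CC(C)[c:2]1[n:3](C2CC2)[c:8](C)[n:9][n:1]1`.

As drawn, from left to right, this step is a ring closure of an N-imidoyl nitrile imine to a 4H-1,2,4-triazole.

B: Which bond has to form?

A: C2-N3 forms, and it is the one new bond as drawn. C2 and N3 are the two ends of a chain that runs through N1, N9 and C8, so the ring closes within one molecule. The product is a ring of five atoms, three nitrogens and two carbons, and it carries no formal charges.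

B: Do the groups move? Does any bond break?

A: As drawn, the isopropyl group stays on C2, the methyl group on C8 and the cyclopropyl group on N3. N1 and N9 carry no group at either end of the reaction. In the product, N3 holds three bonds to carbon: to C2, to C8 and to the cyclopropyl group. As drawn, no bond breaks and no hydrogen moves.

B: Then on to the calculation. What is the setting?

A: The setting, unless another is named: electronic energy, B3LYP-D3(BJ)/def2-SVP, the gas phase, with a barrier measured from the minimum at the reactant end of the path. Charges are IAO charges and bond orders are Wiberg bond orders in the IAO basis. The path has a single stage.

B: Where does the transition state lie?

A: The transition state comes at 16% of the stretch of the path in which the bonds change.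

B: How far has C2-N3 come there?

A: Early or late is judged here by the bond order: the forming bond has come 11% of its way at the transition state (early under 40%, late over 60%), which makes it early; the place on the way, in per cent of the stretch, is a second measure.

B: How high does the transition state stand?

A: In the calculation the climb comes out as a barrier of 5.0 kcal/mol at B3LYP-D3(BJ)/def2-SVP in the gas phase, in electronic energy, above the minimum at the reactant end of the path. Right beside it stands a barrier of 3.8 kcal/mol at ωB97M-V/def2-TZVP//B3LYP-D3(BJ)/def2-SVP in the gas phase, in electronic energy, above the minimum at the reactant end of the path.

B: Stay with C2-N3. Where does it stand at the next point of the path?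

A: For C2 and N3, the point at 24% of the stretch of the path in which the bonds change has an electronic energy at B3LYP-D3(BJ)/def2-SVP in the gas phase of 4.8 kcal/mol above the minimum at the reactant end of the path, with 2.39 Å for C2-N3 (bond order 0.24).

B: At which place is C2-N3 midway through its change?

A: C2-N3 reaches half of its change at 57% of the stretch of the path in which the bonds change.

B: And where does C2-N3 stand close to the end of that stretch?

A: For the same two atoms, the point at 97% of the stretch of the path in which the bonds change has an electronic energy at B3LYP-D3(BJ)/def2-SVP in the gas phase of 33.0 kcal/mol below the minimum at the reactant end of the path, with 1.48 Å for C2-N3 (bond order 1.12). At 97% of that stretch the path is not yet at its end: the energy there lies 17.0 kcal/mol above the minimum at the product end of the path. The calculation gives a -50.0 kcal/mol reaction energy at B3LYP-D3(BJ)/def2-SVP in the gas phase, in electronic energy, between the minima at the two ends of the path. This step's reaction energy is better taken from ωB97M-V/def2-TZVP, which on the same geometries gives -57.7 kcal/mol.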